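Two bonds have to be made in `FC(F)(F)[C:8]#[N+:5][O-:1].FC(F)[C:7](C(F)(F)F)=[O:3]>>FC(F)[C@@:7]1(C(F)(F)F)[O:1][N:5]=[C:8](C(F)(F)F)[O:3]1`: C8-O3 and O1-C7. On the right, O3-C7 drops to a single bond, and C8-N5, drawn triple on the left, is drawn double. The atoms C7, O1, N5, C8 and O3 end up in one ring of five atoms in the product, with a difluoromethyl group and a trifluoromethyl group on C7 and a second trifluoromethyl group on C8.

The step drawn here, read from left to right, is a 1,3-dipolar cycloaddition of a nitrile oxide to a carbonyl group.

For anyone planning this reaction, a barrier is always a number at some level of theory. The saddle point and the minima on both sides were optimised at B3LYP-D3(BJ)/def2-SVP, and every other level here is a single point on those geometries. How high is the barrier at the geometry's own level, what do the other levels give for this one saddle point, and how far does each stand from that opening figure? What follows is electronic energy at B3LYP-D3(BJ)/def2-SVP in the gas phase wherever nothing else is named, with each barrier counted from the separated molecules.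

On that footing the calculation gives a barrier of 6.6 kcal/mol in electronic energy above the separated molecules at B3LYP-D3(BJ)/def2-SVP in the gas phase. The same functional on another basis set gives a barrier of 10.1 kcal/mol in electronic energy above the separated molecules at B3LYP-D3(BJ)/def2-TZVP//B3LYP-D3(BJ)/def2-SVP in the gas phase. A second functional on that basis set comes out at a barrier of 9.7 kcal/mol in electronic energy above the separated molecules at PBE0-D3(BJ)/def2-TZVP//B3LYP-D3(BJ)/def2-SVP in the gas phase. A third functional yields a barrier of 7.5 kcal/mol in electronic energy above the separated molecules at M06-2X/6-31G(d)//B3LYP-D3(BJ)/def2-SVP in the gas phase. That same functional on another basis set yields a barrier of 9.8 kcal/mol in electronic energy above the separated molecules at M06-2X/6-311+G(d,p)//B3LYP-D3(BJ)/def2-SVP in the gas phase. A fourth functional, on that basis set, has a barrier of 11.3 kcal/mol in electronic energy above the separated molecules at ωB97X-D/6-311+G(d,p)//B3LYP-D3(BJ)/def2-SVP in the gas phase.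

Now the other end of the step, the ring product. The geometry's own level has a reaction energy of -39.0 kcal/mol in electronic energy between the separate, relaxed molecules of the two sides at B3LYP-D3(BJ)/def2-SVP in the gas phase. Taking the levels in the same order, the next is a reaction energy of -33.7 kcal/mol in electronic energy between the separate, relaxed molecules of the two sides at B3LYP-D3(BJ)/def2-TZVP//B3LYP-D3(BJ)/def2-SVP in the gas phase. Then comes a reaction energy of -41.7 kcal/mol in electronic energy between the separate, relaxed molecules of the two sides at PBE0-D3(BJ)/def2-TZVP//B3LYP-D3(BJ)/def2-SVP in the gas phase. The third functional brings a reaction energy of -52.7 kcal/mol in electronic energy between the separate, relaxed molecules of the two sides at M06-2X/6-31G(d)//B3LYP-D3(BJ)/def2-SVP in the gas phase, and on its second basis set a reaction energy of -46.4 kcal/mol in electronic energy between the separate, relaxed molecules of the two sides at M06-2X/6-311+G(d,p)//B3LYP-D3(BJ)/def2-SVP in the gas phase. The final level has a reaction energy of -40.2 kcal/mol in electronic energy between the separate, relaxed molecules of the two sides at ωB97X-D/6-311+G(d,p)//B3LYP-D3(BJ)/def2-SVP in the gas phase.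

How far does each level stand from the barrier at the geometry's own level? Take them once more in the same order. For the level with a new basis set alone, in electronic energy in the gas phase, the change from B3LYP-D3(BJ)/def2-SVP to B3LYP-D3(BJ)/def2-TZVP//B3LYP-D3(BJ)/def2-SVP raises the barrier, counted from the separated molecules, by 3.5 kcal/mol. With the second functional, in electronic energy in the gas phase, the change from B3LYP-D3(BJ)/def2-SVP to PBE0-D3(BJ)/def2-TZVP//B3LYP-D3(BJ)/def2-SVP raises the barrier, counted from the separated molecules, by 3.1 kcal/mol. With the third functional, in electronic energy in the gas phase, the change from B3LYP-D3(BJ)/def2-SVP to M06-2X/6-31G(d)//B3LYP-D3(BJ)/def2-SVP moves the barrier, counted from the separated molecules, by 0.9 kcal/mol, which counts as about the same. On that functional's second basis set, in electronic energy in the gas phase, the change from B3LYP-D3(BJ)/def2-SVP to M06-2X/6-311+G(d,p)//B3LYP-D3(BJ)/def2-SVP raises the barrier, counted from the separated molecules, by 3.2 kcal/mol. Closing the series, in electronic energy in the gas phase, the change from B3LYP-D3(BJ)/def2-SVP to ωB97X-D/6-311+G(d,p)//B3LYP-D3(BJ)/def2-SVP raises the barrier, counted from the separated molecules, by 4.7 kcal/mol.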